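`Br[C:5]#[N+:6][O-:4].COC(=O)[C:2]1=[CH:9]C(=O)C=CC1=O`

The ring in which the bonds change has five atoms: C5, N6 and O4 of one molecule, C2 and C9 of the other. The reaction as drawn is `Br[C:5]#[N+:6][O-:4].COC(=O)[C:2]1=[CH:9]C(=O)C=CC1=O>>COC(=O)[C@:2]12C(=O)C=CC(=O)[C@H:9]1[O:4][N:6]=[C:5]2Br`. One molecule is bromonitrile oxide, a chain with bromine on C5, a triple bond from C5 to N6, and O4 on N6; N6 carries a formal plus charge and O4 a formal minus charge. The other molecule is a benzoquinone, a six-membered carbon ring with two ketone carbonyls opposite each other and two carbon-carbon double bonds. The double bond that reacts is C2-C9. C2 carries a methyl ester group and stands next to one ring carbonyl. C9 carries a hydrogen and stands next to the other ring carbonyl. Two bonds form: C5-C2 joins the carbon end of the chain to the ring carbon with the ester, and O4-C9 joins the oxygen end to the ring carbon with the hydrogen. In the same step C2-C9 drops to a single bond and C5-N6 goes from triple to double. The product holds a new five-membered ring made of the five atoms named at the start, and neither N6 nor O4 carries a formal charge.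

A card (a summary in numbers, counted over reactions of one class) of this reaction's class rests on 35 reactions that we have computed ourselves; each is, as drawn, a 1,3-dipolar cycloaddition of a nitrile oxide to an alkene; all of them pair a nitrile oxide with a 2-substituted 1,4-benzoquinone; their size: 14 to 18 non-hydrogen atoms in all. The level is ωB97M-V/def2-TZVP//B3LYP-D3(BJ)/def2-SVP in the gas phase, the energies are electronic, and a barrier counts from the separated molecules. The card's barriers have a median of 8.8 kcal/mol; eight of ten lie between 6.0 kcal/mol and 11.1 kcal/mol. As an estimate for a member left out, the median of the others has a mean absolute error of 1.9 kcal/mol; for 57% of the members it lies within two kcal/mol. The card's estimate for this reaction, made without it, comes to 8.8 kcal/mol. Computed, this reaction's barrier comes to 6.3 kcal/mol. This reaction's barrier falls inside the span of eight of ten of the card's barriers. The estimate stands 2.5 kcal/mol too high, which is larger than the 1.9 kcal/mol that the card errs by on the mean. At the saddle point, in eight of ten of the card's reactions C5-C2 measures between 2.09 Å and 2.20 Å; the card's estimate is 2.14 Å, the calculated length 2.25 Å; in eight of ten of the card's reactions O4-C9 measures between 2.16 Å and 2.37 Å; the card's estimate is 2.26 Å, the calculated length 2.18 Å.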